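`COC(=O)[CH:8]=[N+:5]=[N-:4].C[C:2](C)=[N:9]C(F)(F)F`

Begin with the ring of five reacting atoms at the transition state, C8, N5, N4, N9 and C2, and with the drawing that holds them: `COC(=O)[CH:8]=[N+:5]=[N-:4].C[C:2](C)=[N:9]C(F)(F)F>>COC(=O)[C@@H:8]1[N:5]=[N:4][N:9](C(F)(F)F)[C:2]1(C)C`. The step drawn here, read from left to right, is a 1,3-dipolar cycloaddition of a diazo compound to an imine.

What do you have on the left? The molecule `COC(=O)[CH:8]=[N+:5]=[N-:4]` is methyl diazoacetate. Its chain of three atoms runs C8, N5, N4. C8 carries one hydrogen and the ester group, whose carbonyl carbon is bonded directly to C8 and whose oxygen carries the methyl group. N5 stands in the middle of the chain with a formal positive charge, and N4 stands at the end with a formal negative charge. And the partner? The molecule `C[C:2](C)=[N:9]C(F)(F)F` is an imine with a double bond C2-N9. C2 carries two methyl groups and no hydrogen. N9 carries the trifluoromethyl group, three fluorines on a single carbon.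

Which bonds must change? Two bonds form, and each joins one molecule to the other. C8-C2 is a new bond between the carbon of the diazo chain and the imine carbon. N4-N9 is a new bond between the end nitrogen of the chain and the imine nitrogen. C8-N5 drops to a single bond. C2-N9 drops to a single bond as well. And N5-N4? It is drawn as a double bond on both sides of the arrow. Look at the hydrogen on C8 and the groups on C2 and N9: each stays on its atom, and no bond breaks anywhere in the drawing.

What is new in the product, `COC(=O)[C@@H:8]1[N:5]=[N:4][N:9](C(F)(F)F)[C:2]1(C)C`? A ring closed by C8-C2 and N4-N9, with no formal charge left on N5 or N4. C8 now bears four different neighbours, and the drawing gives it one configuration. C2 now bears two methyl groups, C8 and N9, and N9 has three single bonds.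

B3LYP-D3(BJ)/def2-SVP for energies, geometries and harmonic frequencies alike, ideal gases at 298.15 K and 1 atm each; in this class two molecules meet at the saddle point, and barriers count from the separated molecules. From electronic to Gibbs free energy a barrier adds three changes: zero-point energy, thermal enthalpy, and entropy times minus the temperature. A correction of +15.8 kcal/mol leads from 17.4 kcal/mol in electronic energy to 33.2 kcal/mol in free energy. By itself the entropy term is +15.0 kcal/mol: two molecules that moved freely are one unit at the saddle point, and that motion is now vibration. Over 54 counted reactions of the class: a median of +14.7 kcal/mol, +13.8 kcal/mol to +15.8 kcal/mol for four in five; here it lies at the upper end of that range. Among these reactions a correction of +14.7 kcal/mol brought the electronic barrier to the one in free energy, within a margin of 1.1 kcal/mol, in at least four cases in five. 17.4 kcal/mol plus 14.7 kcal/mol makes 32.1 kcal/mol; computed: 33.2 kcal/mol; the gap, 1.1 kcal/mol, lies inside the margin.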